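`CC(=O)/[CH:4]=[N+:2](/C)[O-:8].FC(F)(F)[CH:6]=[CH2:7]>>CC(=O)[C@@H:4]1[N:2](C)[O:8][C@@H:6](C(F)(F)F)[CH2:7]1`

`CC(=O)/[CH:4]=[N+:2](/C)[O-:8].N#CC[CH:6]=[CH2:7]>>CC(=O)[C@@H:4]1[N:2](C)[O:8][C@@H:6](CC#N)[CH2:7]1`

The two reactions drawn here belong to one class: read from left to right, each is a 1,3-dipolar cycloaddition of a nitrone to an alkene.

One change between the two: the group on C6. The trifluoromethyl member has a trifluoromethyl group bonded straight to C6. The cyanomethyl member has a cyanomethyl group there, a methylene carbon on C6 with the cyano group on that carbon. The nitrone is the same molecule in both: C4 is doubly bonded to N2, with an acetyl group and a hydrogen on C4, a methyl group on N2, and O8 singly bonded to N2. N2 carries the formal plus charge, O8 the formal minus. The alkene has its double bond between C6 and C7, and C7 is a methylene end. Two bonds form in each member: C4-C7 and O8-C6. C4-N2 drops to a single bond, and so does C7-C6. No bond breaks as drawn. The changed group therefore stands directly on a reacting atom, C6, which gains the bond to O8. Products: a saturated ring of five atoms, running C4, N2, O8, C6, C7, with no formal charges, the acetyl group on C4, the methyl group on N2, and each member's own group on C6.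

Every barrier below is an electronic energy at B3LYP-D3(BJ)/def2-SVP; either member's barrier starts from the separated molecules; no lower barrier is named where the two lie within 1.0 kcal/mol; the energies in both media rest on the geometries optimised in the gas phase.

The trifluoromethyl member's barrier stands at 6.6 kcal/mol and the cyanomethyl member's at 7.2 kcal/mol in the gas phase: 0.6 kcal/mol apart, and so too close to call.

In a conductor-like polarizable continuum model of acetonitrile the calculation gives 9.0 kcal/mol for the trifluoromethyl member and 11.3 kcal/mol for the cyanomethyl member; the trifluoromethyl member's is the lower by 2.3 kcal/mol.

Between the gas phase and the conductor-like model of acetonitrile the two barriers move by +2.4 kcal/mol (the trifluoromethyl member) and +4.1 kcal/mol (the cyanomethyl member); the gap between the two, counted as the cyanomethyl member's barrier less the trifluoromethyl member's, changes from +0.6 kcal/mol to +2.3 kcal/mol, by 1.7 kcal/mol.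

Over 161 counted pairs, made of 208 reactions of this class, a single barrier moves by a median of 2.9 kcal/mol, the gap of a pair by a median of 0.4 kcal/mol, signs left aside; eight of ten gaps stay within 1.0 kcal/mol; among the 97 pairs with a called gap in the gas phase the order is the same in the conductor-like model of acetonitrile for 78, the other way round for 2 and too close to call for 17; this pair is among those counted.

As for a further pair of this class, the gap in the gas phase stands for the gap in the conductor-like model of acetonitrile, give or take 1.0 kcal/mol in eight cases of ten; a single barrier is another matter: its median move, 2.9 kcal/mol, is at least twice the gap's, 0.4 kcal/mol; how true the continuum model is lies outside these numbers.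

This pair's own move of the gap, 1.7 kcal/mol, lies beyond the 1.0 kcal/mol that covers eight cases of ten; in the gas phase the two are too close to call; in the conductor-like model of acetonitrile the trifluoromethyl member has the lower barrier.

How often such an estimate holds was counted on some computed cases of the class; for further cases it may hold less often.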